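`C[C:6](C)=[C:2]=O.C[C:4]#[C:1]C#N>>C[C:6]1(C)[C:2](=O)[C:1](C#N)=[C:4]1C`

`C[C:6](C)=[C:2]=O.C[C:4]#[C:1]c1ccco1>>C[C:6]1(C)[C:2](=O)[C:1](c2ccco2)=[C:4]1C`

The two reactions drawn here belong to one class: read from left to right, each is a [2+2] cycloaddition of a ketene with an alkyne to a cyclobutenone.

Same in both the cyano member and the 2-furyl member: the ketene. Its C6 carries two methyl groups and is double-bonded to C2, and C2 is double-bonded to oxygen. The partner in each member is an alkyne with a triple bond C1-C4, and C4 carries a methyl group. Two bonds form, the same two in both members: C6-C4 and C2-C1. Nothing breaks outright as drawn. C6-C2 drops to a single bond, and C1-C4 drops from a triple to a double bond.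

The one group that changes sits on C1. The cyano member has a cyano group there, attached through its carbon. The 2-furyl member has a furan ring there, a five-membered ring with one oxygen, attached through the ring carbon beside that oxygen. So the changed group stands directly on a reacting atom, one that gains a new bond.

Each product is a cyclobutenone, a ring of four carbon atoms. Going round it: C6 with its two methyl groups, C2 as the ketone carbon, C1 with the cyano or 2-furyl group, and C4 with its methyl group. C1-C4 is the ring double bond.

Either member's barrier starts from the separated molecules; the barriers are given at B3LYP-D3(BJ)/def2-SVP, in the gas phase, all of them; both kinds of energy are computed on one set of geometries, optimised at B3LYP-D3(BJ)/def2-SVP, with the harmonic frequencies from there; gaps of 1.0 kcal/mol or less are left uncalled; 298.15 K and 1 atm, ideal gas, are the conditions of the free energies; from two separated molecules a barrier in free energy also counts the free motion that is lost when the two move as one at the saddle point, which the electronic energy leaves out.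

In electronic energy one finds a barrier of 26.4 kcal/mol for the cyano member and of 19.1 kcal/mol for the 2-furyl member, a gap of 7.3 kcal/mol with the 2-furyl member as the lower.

In free energy the barrier is 37.2 kcal/mol for the cyano member and 32.0 kcal/mol for the 2-furyl member; the 2-furyl member's is the lower by 5.2 kcal/mol.

Going from electronic energy to free energy, the barrier of the cyano member moves by +10.8 kcal/mol, that of the 2-furyl member by +12.9 kcal/mol; the 2-furyl member's barrier less the cyano member's makes a gap of -7.3 kcal/mol before the change and of -5.2 kcal/mol after, a move of 2.1 kcal/mol.

For the 60 pairs counted in this class, which 53 reactions make up, the median size of a barrier's move is 11.6 kcal/mol, that of a gap's move 0.9 kcal/mol; 1.9 kcal/mol or less is the move of eight gaps in ten; among the 50 pairs with a called gap in electronic energy the order is the same in free energy for 44, the other way round for none and too close to call for 6; this pair is one of those counted.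

Where a further pair of the class comes in, the estimate of the gap in free energy is the gap in electronic energy, to within 1.9 kcal/mol in eight cases of ten; a barrier by itself moves by 11.6 kcal/mol in the median, at least twice as far as a gap (0.9 kcal/mol); how true the harmonic treatment is lies outside these numbers.

This pair's gap moves by 2.1 kcal/mol, beyond the allowance of 1.9 kcal/mol; the 2-furyl member has the lower barrier in electronic energy and in free energy alike: the order holds.

How often such an estimate holds was counted on some computed cases of the class; for further cases it may hold less often.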